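The question is how high the barrier of this step stands, and how that number depends on the kind of energy and on the starting point of the count.

As drawn, the step is `C/[N+:9]([O-:3])=[CH:1]/c1cccc(Cl)c1.C[C:6]#[C:2]C=O>>C[N:9]1[O:3][C:6](C)=[C:2](C=O)[C@@H:1]1c1cccc(Cl)c1`. C1 carries one hydrogen and a chlorophenyl ring with the chlorine in the meta position, and it is double-bonded to N9. N9 carries a methyl group and the formally negative O3. On the alkyne, C2 bears the aldehyde group and C6 bears a methyl group. Two bonds form, C1-C2 and O3-C6, and they close a five-membered ring of C1, C2, C6, O3 and N9. C1-N9 drops to a single bond, and C2-C6 drops from a triple to a double bond.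

The step drawn here, read from left to right, is a 1,3-dipolar cycloaddition of a nitrone to an alkyne.

The forecaster reasoned that the nitrone and the polarised alkyne were well matched in frontier-orbital terms. It held that the aryl group on C1 should lower the barrier by staying conjugated with the nitrone, which is probably mistaken, since that conjugation stabilises the reactant and is lost as C1 becomes saturated. It reasoned that bending the triple bond should carry a cost, and that the methyl group on C6 should add a further one. For the reaction energy, the forecaster reasoned that trading two pi bonds for two sigma bonds would be strongly exothermic. It expected the double bond conjugated with the aldehyde to keep part of the pi energy. The forecaster thought that the lost conjugation of the nitrone would take back some of the gain.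

For the numbers, what follows is electronic energy at ωB97M-V/def2-TZVP on geometries from B3LYP-D3(BJ)/def2-SVP in the gas phase, with each barrier counted from the separated molecules, wherever nothing else is named. The calculation gives a barrier of 9.4 kcal/mol at ωB97M-V/def2-TZVP//B3LYP-D3(BJ)/def2-SVP in the gas phase, in electronic energy, above the separated molecules. The blind forecast of 15.0 kcal/mol for the barrier in electronic energy above the separated molecules at ωB97M-V/def2-TZVP//B3LYP-D3(BJ)/def2-SVP in the gas phase proved 5.6 kcal/mol too high.

With zero-point energy the count stands at a barrier of 10.3 kcal/mol at ωB97M-V/def2-TZVP//B3LYP-D3(BJ)/def2-SVP in the gas phase, in electronic energy with zero-point energy, above the separated molecules. Enthalpy yields a barrier of 9.9 kcal/mol at ωB97M-V/def2-TZVP//B3LYP-D3(BJ)/def2-SVP in the gas phase, in enthalpy, above the separated molecules. The harmonic free energy comes to a barrier of 23.3 kcal/mol at ωB97M-V/def2-TZVP//B3LYP-D3(BJ)/def2-SVP in the gas phase, in free energy (harmonic, 1 atm), above the separated molecules. Treating the low modes after Grimme leaves a barrier of 24.1 kcal/mol at ωB97M-V/def2-TZVP//B3LYP-D3(BJ)/def2-SVP in the gas phase, in free energy (low modes after Grimme, 1 atm), above the separated molecules.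

The standard state of a free energy for dissolved molecules is a reference concentration of unit molarity for every species, where the gas convention takes unit pressure. On the molar standard state, the harmonic treatment yields a barrier of 21.4 kcal/mol at ωB97M-V/def2-TZVP//B3LYP-D3(BJ)/def2-SVP in the gas phase, in free energy (harmonic, 1 M), above the separated molecules. Low modes after Grimme on that same standard state give a barrier of 22.2 kcal/mol at ωB97M-V/def2-TZVP//B3LYP-D3(BJ)/def2-SVP in the gas phase, in free energy (low modes after Grimme, 1 M), above the separated molecules.

The count can also start from the complex that the two partners form. From that minimum the calculation has a barrier of 19.7 kcal/mol at ωB97M-V/def2-TZVP//B3LYP-D3(BJ)/def2-SVP in the gas phase, in electronic energy, above the complex of the two partners. In free energy the same zero carries a barrier of 21.2 kcal/mol at ωB97M-V/def2-TZVP//B3LYP-D3(BJ)/def2-SVP in the gas phase, in free energy (harmonic, 1 M), above the complex of the two partners. Counted from the complex of the two partners the barrier in electronic energy at B3LYP-D3(BJ)/def2-SVP in the gas phase is 13.5 kcal/mol higher than counted from the separated molecules. The depth of the complex is no sharp number here: in a double-zeta basis close partners borrow each other's basis functions, and that lowers both the complex and the transition state by a few kcal/mol against the separated molecules.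

The step leads on to the product. The step has a reaction energy of -46.3 kcal/mol at ωB97M-V/def2-TZVP//B3LYP-D3(BJ)/def2-SVP in the gas phase, in electronic energy, between the minima at the two ends of the path. The path shows a reaction energy of -40.5 kcal/mol at B3LYP-D3(BJ)/def2-SVP in the gas phase, in electronic energy, between the minima at the two ends of the path. The calculation has a reaction energy of -56.6 kcal/mol at ωB97M-V/def2-TZVP//B3LYP-D3(BJ)/def2-SVP in the gas phase, in electronic energy, between the separate, relaxed molecules of the two sides. The blind forecast of -40.0 kcal/mol for the reaction energy in electronic energy between the separate, relaxed molecules of the two sides at ωB97M-V/def2-TZVP//B3LYP-D3(BJ)/def2-SVP in the gas phase proved 16.6 kcal/mol too high.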